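In `N[CH2:9][N:5]=[CH2:8]>>N[CH:9]=[N+:5]=[CH-:8].[H][H]`, C9 bears an amino group and two hydrogens, H9 among them, while C8 bears two hydrogens, H8 among them, and N5 stands between these two carbons. A hydrogen-hydrogen bond forms, two carbon-hydrogen bonds break and a carbon-nitrogen single bond becomes a double bond: this step and the other members of its class, steps that start from one molecule, taken from two public data sets and computed anew, share this pattern of bonds. Membership goes by the changing bonds and by which of them share an atom, not by what else the molecule bears; the largest member has 7 non-hydrogen atoms. The one molecule that enters is a neutral open-chain imine, a chain of four non-hydrogen atoms running from the amino nitrogen through C9 and N5 to C8. N5 carries no hydrogen; it is joined to C8 by a double bond and to C9 by a single bond. C8 is a methylene end, and C9 is a methylene group with nitrogen on two sides, the amino nitrogen and N5. H9 and H8 stand on the two carbons that flank N5, one on each, and share no atom in the reactant. Neither side of the drawing holds a ring. The C9-H9 bond breaks, the C8-H8 bond breaks, and the new bond H8-H9 leaves as molecular hydrogen, the other product. In the organic product, C9-N5 rises to a double bond, and N5 stands between two double bonds with a formal positive charge. C8 now bears one hydrogen and a formal negative charge, and C9 bears the amino group and one hydrogen. Counted from the minimum at the reactant end of the path: electronic energies, gas phase, geometries from B3LYP-D3(BJ)/def2-SVP throughout. At B3LYP/def2-SVP this step's barrier is 63.6 kcal/mol, at B3LYP-D3(BJ)/def2-SVP 62.4 kcal/mol: a move by -1.2 kcal/mol. Over 49 steps of the class, computed alike, that change has a median of -1.6 kcal/mol; its middle eight tenths run from -2.1 kcal/mol to -1.2 kcal/mol: this step lies at the upper edge of that span. What carries over to a next step computed alike is the barrier at B3LYP/def2-SVP plus the class's median, with an allowance of 0.5 kcal/mol, as an estimate of the barrier at B3LYP-D3(BJ)/def2-SVP: it held in eight of ten or more of these steps. Left as it stands, this step's 63.6 kcal/mol at B3LYP/def2-SVP lies 1.2 kcal/mol from its barrier at B3LYP-D3(BJ)/def2-SVP; the class's median added gives a sum of 62.0 kcal/mol, 0.4 kcal/mol away: within the allowance. This step belongs to the 49 steps counted. With the geometries unchanged, a better level, ωB97M-V/def2-TZVP, gives this step a barrier of 70.9 kcal/mol.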